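Bonds to track in `C[C:3](=[CH:8][CH-:6][N+:1](C1CC1)=[CH2:10])[CH3:5]>>C[C:3](/[CH:8]=[CH:6]\[N:1](C1CC1)[CH3:10])=[CH2:5]`: H5-C10 forms and H5-C5 breaks. The step drawn here, read from left to right, is a [1,6] shift of hydrogen from a methyl group, cis to the dipole on the far carbon of the vinyl group, to the methylene end of a vinyl azomethine ylide, giving an N-methyl-1-aminodiene.

Left side: the reactant `[CH2:10]=[N+:1]([CH-:6][CH:8]=[C:3](C)[CH3:5])C1CC1` is neutral overall, with a formal plus charge on N1 and a formal minus charge on C6. N1 carries three groups: C10 through a double bond, C6, and a cyclopropyl ring. C10 is a methylene end with two hydrogens. C6 holds one hydrogen and links to C8, which also holds one hydrogen and is double-bonded to C3. C3 bears two methyl groups, and one of them is C5, the carbon that holds H5 alongside two other hydrogens.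

Right side: the product `[CH2:5]=[C:3](C)/[CH:8]=[CH:6]\[N:1]([CH3:10])C1CC1` has no formal charges. C10 is now a methyl group on N1, with the former H5 as its third hydrogen, and N1 is an amine nitrogen. N1-C10 drops to a single bond. C5 keeps two hydrogens and is the terminal methylene of the diene. C5-C3 rises to a double bond, C3-C8 drops to a single bond, and C8-C6 rises to a double bond. That new double bond is drawn with N1 and C3 cis.

By reaction energy is meant the difference between the reactant and the product, each at its lowest located minimum; the two levels differ in how the energy is computed, not in the structures: the geometries are those of B3LYP-D3(BJ)/def2-SVP; the comparison is of electronic energies in the gas phase. At M06-2X/def2-TZVP this step's reaction energy is -25.7 kcal/mol; at ωB97M-V/def2-TZVP it is -28.3 kcal/mol; the shift is -2.6 kcal/mol. In this class, with 127 steps counted, the median shift is -1.7 kcal/mol and eight of ten fall between -2.6 kcal/mol and -1.0 kcal/mol; this step is among those counted and lies at the lower end of that span. On a further step of the class, the class's rule gives that step's reaction energy at ωB97M-V/def2-TZVP as the one at M06-2X/def2-TZVP less 1.7 kcal/mol, allowing 0.9 kcal/mol, as far as that span reaches from the median; the margin is on the shift between the two levels alone, not on how accurate either level is; the margin, 0.9 kcal/mol, is more than half of the median's 1.7 kcal/mol: the rule tells which way the reaction energy shifts rather than by how much. On this step: -25.7 kcal/mol less 1.7 kcal/mol gives -27.4 kcal/mol; the calculation at ωB97M-V/def2-TZVP has -28.3 kcal/mol, 0.9 kcal/mol away, inside the margin; the rule aside, 2.6 kcal/mol separates the value at M06-2X/def2-TZVP from the value at ωB97M-V/def2-TZVP.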